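Read from `COC(=O)[CH:1]=[N+:8]=[N-:4].C[C:6](C)=[N:7]CC#N>>COC(=O)[C@H:1]1[N:8]=[N:4][N:7](CC#N)[C:6]1(C)C`, the bonds to be made are C1-C6 and N4-N7. The step drawn here, read from left to right, is a 1,3-dipolar cycloaddition of a diazo compound to an imine. Nothing is broken outright: C1-N8 drops to a single bond, and C6-N7 drops to a single bond. The diazo compound is `COC(=O)[CH:1]=[N+:8]=[N-:4]`, a methyl ester. Its C1 carries one hydrogen and the ester group and is double-bonded to N8, which has a formal positive charge; N8 is double-bonded to the terminal N4, which has a formal negative charge. The imine is `C[C:6](C)=[N:7]CC#N`. Its C6 carries two methyl groups and is double-bonded to N7, and N7 carries a methylene group that ends in the cyano group. C1-C6 joins the diazo carbon to the imine carbon, and N4-N7 joins the terminal nitrogen to the imine nitrogen. The product is `COC(=O)[C@H:1]1[N:8]=[N:4][N:7](CC#N)[C:6]1(C)C`, where C1, N8, N4, N7 and C6 make a ring of five atoms and the formal charges are gone. In that ring the ester group stands on C1, next to the two methyl groups on C6, and C1 is drawn as a stereocentre. Each barrier stands above the separated molecules; every structure stays as optimised in the gas phase; a solvent model changes the energy alone; all barriers rest on electronic energies from B3LYP-D3(BJ)/def2-SVP. For this step the calculation gives a barrier of 21.4 kcal/mol in a conductor-like polarizable continuum model of acetonitrile and of 20.3 kcal/mol in the SMD (solvation model based on density) continuum model of acetonitrile: a change of -1.1 kcal/mol. Looking at all 65 counted steps of this class, the median of the shifts is -0.9 kcal/mol, and -1.5 kcal/mol to -0.4 kcal/mol is the span of eight in ten; this step is one of the counted; it lies within that span. Should a further step of the class come up, take 0.9 kcal/mol off the value in the conductor-like model of acetonitrile, and the result estimates that step's barrier in the SMD model of acetonitrile, plus or minus 0.6 kcal/mol, the farthest that the span runs from its median; what the margin covers is the shift's spread among the counted steps, not a model's error; at 0.6 kcal/mol the margin is over half of the median's 0.9 kcal/mol: the rule says which way the barrier shifts rather than how far. On the present step 21.4 kcal/mol less 0.9 kcal/mol comes out at 20.5 kcal/mol, and the calculation in the SMD model of acetonitrile has 20.3 kcal/mol, a distance of 0.2 kcal/mol, inside the margin; had nothing been taken off, 1.1 kcal/mol would lie between the two.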